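Read as drawn, the reactant `C[C:8](=[C:2](O)O)[CH2:9][OH:7]` carries two hydroxyl groups on C2, a methyl group on C8, and a hydroxymethyl arm in which C9 bears the hydroxyl oxygen O7. C2 and C8 are joined by the double bond, and C9 hangs on C8 by a single bond. In the product `C[C:8]([C:2](O)(O)[OH:7])=[CH2:9]` the oxygen O7 stands on C2, which then bears three hydroxyl groups, and C9 is a terminal methylene carbon. The bookkeeping is short. The bond C2-O7 forms. The bond C9-O7 breaks. C2-C8 drops to a single bond, and C9-C8 rises to a double bond. The reacting atoms C2, C8, C9 and O7 close a ring of four atoms at the transition state.

A forecaster who saw only these structures reasoned as follows. The forecaster thought that no other atom changes its bonding, so the shift should pass over one transition state with no intermediate. It reasoned that the hydroxyl groups on C2 would support positive charge growing on the carbon skeleton, and that the methyl group on C8 would add to this. The forecaster pictured O7 leaving C9 with partial negative charge, and it expected the break of the old bond to run in front of the closure on C2. The forecaster judged that the migrating hydroxyl would pass through a region where both of its contacts to carbon should be weak, with no surroundings to support charge separation, so the step was expected to be costly. The forecaster assumed that reactant and product should lie close in stability, so the transition state was expected in the middle of the path.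

Two conventions are needed for what comes next. On the energies, energies are given in electronic energy at B3LYP-D3(BJ)/def2-SVP in the gas phase, unless something else is named, and a barrier is counted from the minimum at the reactant end of the path. On the electronic descriptors, the bond orders are of Wiberg's kind, in the IAO basis and the charges are IAO charges.

The path can now be walked from the reactant end, with attention on the two distances from O7 to its carbon partners. Where do they stand at the opening of the bond-changing stretch? In the calculation, 1% into the stretch of the path in which the bonds change, the electronic energy at B3LYP-D3(BJ)/def2-SVP in the gas phase stands at 25.3 kcal/mol above the minimum at the reactant end of the path; C2-O7 is 2.42 Å long (bond order 0.04), C9-O7 is 1.57 Å long (0.88).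

The next question is where the top of the profile lies and what the two carbon-oxygen contacts look like there. According to the computed path, the transition state lies at 41% of the stretch of the path in which the bonds change. On the location of the saddle point: the blind forecast that the transition state would be central holds: judged by how far the bond changes have come, the transition state is central. At that geometry the two bonds to O7 can be set against each other, and at the transition state, C9-O7 is further along than C2-O7. Turning to the sequence, the blind forecast that C9-O7 would change before C2-O7 along the path holds: along the path C9-O7 changes before C2-O7.

What height belongs to this point? The optimised saddle point corresponds to a barrier in electronic energy above the minimum at the reactant end of the path at B3LYP-D3(BJ)/def2-SVP in the gas phase that comes to 57.7 kcal/mol. A single-point refinement on the same geometries yields a barrier in electronic energy above the minimum at the reactant end of the path at ωB97M-V/def2-TZVP//B3LYP-D3(BJ)/def2-SVP in the gas phase that comes to 56.6 kcal/mol. The blind forecast of 42.0 kcal/mol for the barrier in electronic energy above the minimum at the reactant end of the path at B3LYP-D3(BJ)/def2-SVP in the gas phase lies 15.7 kcal/mol under the calculated value.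

Beyond the top, the quantity to watch is again the pair of distances from O7, now toward the product side, along with the energy that remains. Near the close of the stretch, 98% into the stretch of the path in which the bonds change, the electronic energy at B3LYP-D3(BJ)/def2-SVP in the gas phase stands at 6.8 kcal/mol above the minimum at the reactant end of the path; C2-O7 is 1.51 Å long (bond order 0.88), C9-O7 is 2.58 Å long (0.02). As regards the overall form of the profile, the blind forecast that the path would run in one stage holds: the path runs in one stage.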